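The alkene `CN(C)[CH:2]=[CH2:1]` carries a dimethylamino group on C2 and two hydrogens on C1, while the nitrile imine `[CH:5]#[N+:3][NH-:9]` bears one hydrogen on C5 and one on N9. Their product is `CN(C)[C@@H:2]1[CH:5]=[N:3][NH:9][CH2:1]1`. As drawn, from left to right, this step is a 1,3-dipolar cycloaddition of a nitrile imine to an alkene. In the nitrile imine, C5 is triply bonded to N3, N3 is singly bonded to N9, and the formal charges are plus on N3 and minus on N9. The product is a neutral ring of five atoms: C2, C5, N3, N9 and C1. Two bonds are new on that side, C5-C2 and N9-C1. C2-C1 drops to a single bond, and C5-N3 is drawn there as a double bond. As drawn, no bond is lost outright. The ring's one stereocentre is C2, which bears the dimethylamino group and a hydrogen. C1 is now a methylene in the ring, between C2 and N9. Each reaction energy is taken between the separate, relaxed molecules of the two sides; all energies are electronic energies in the gas phase; one set of geometries, optimised at B3LYP-D3(BJ)/def2-SVP, serves both levels. From B3LYP-D3(BJ)/def2-SVP to ωB97M-V/def2-TZVP this step's reaction energy goes from -55.1 kcal/mol to -61.3 kcal/mol, a shift of -6.2 kcal/mol. Among the 323 steps counted for this class, the shift has its median at -5.1 kcal/mol; -6.4 kcal/mol to -2.9 kcal/mol holds eight of ten; among those counted, this step lies inside that span. For a further step of this class, take 5.1 kcal/mol off the value at B3LYP-D3(BJ)/def2-SVP, and the result estimates that step's reaction energy at ωB97M-V/def2-TZVP; 2.2 kcal/mol is the margin, as far as that span reaches from the median; the margin is on the shift between the two levels alone, not on how accurate either level is. Applied to this step, the rule turns -55.1 kcal/mol into -60.2 kcal/mol (less 5.1 kcal/mol), where ωB97M-V/def2-TZVP gives -61.3 kcal/mol, 1.1 kcal/mol away, inside the margin.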